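Start with what hangs on the reacting atoms. In `CC(=O)[C:6]#[N+:5][O-:1]` the carbon C6 carries an acetyl group and is tied through N5 to the oxide oxygen O1. In `C/[CH:7]=[CH:8]/[N+](=O)[O-]` the alkene carbon C7 carries a methyl group and C8 carries the nitro group, the two groups being trans across the double bond. In the product `CC(=O)[C:6]1=[N:5][O:1][C@H:7](C)[C@H:8]1[N+](=O)[O-]` C6-C8 is a new bond, O1-C7 is a new bond, C6-N5 drops to a double bond, and C8-C7 drops to a single bond. The reacting atoms form a ring of five at the transition state.

The forecaster reasoned that the acetyl group pulls electron density out of the dipole and that the nitro group does the same to the alkene. It reasoned that two such partners would be poorly suited to each other, so the climb should exceed that of a plain alkene. The forecaster thought that the nitro group would still polarise the double bond enough to keep the alkene reactive. For the energy released, the forecaster argued that trading pi bonds for two sigma bonds should pay well from a high-energy dipole, and that the acetyl group would add some stabilisation by conjugating with the carbon-nitrogen double bond of the product.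

Before any number, the convention: barriers are counted from the separated molecules; unless something else is named they are given in electronic energy, in the gas phase, at ωB97M-V/def2-TZVP//B3LYP-D3(BJ)/def2-SVP. The saddle point then has a barrier in electronic energy above the separated molecules at ωB97M-V/def2-TZVP//B3LYP-D3(BJ)/def2-SVP in the gas phase that comes to 11.4 kcal/mol. On that quantity, the blind forecast of 14.0 kcal/mol for the barrier in electronic energy above the separated molecules at ωB97M-V/def2-TZVP//B3LYP-D3(BJ)/def2-SVP in the gas phase lies 2.6 kcal/mol over the calculated value. The product side gives a reaction energy in electronic energy between the separate, relaxed molecules of the two sides at ωB97M-V/def2-TZVP//B3LYP-D3(BJ)/def2-SVP in the gas phase that comes to -52.1 kcal/mol. The blind forecast of -45.0 kcal/mol for the reaction energy in electronic energy between the separate, relaxed molecules of the two sides at ωB97M-V/def2-TZVP//B3LYP-D3(BJ)/def2-SVP in the gas phase lies 7.1 kcal/mol over the calculated value.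

That same saddle point can be quoted in other kinds of energy. Zero-point energy is the vibrational energy that a molecule keeps even in its lowest state. With it included, the calculation finds a barrier in electronic energy with zero-point energy above the separated molecules at ωB97M-V/def2-TZVP//B3LYP-D3(BJ)/def2-SVP in the gas phase that comes to 12.5 kcal/mol. Next comes enthalpy: going from electronic energy to enthalpy at B3LYP-D3(BJ)/def2-SVP in the gas phase moves the barrier, counted from the separated molecules, by 0.4 kcal/mol, which counts as about the same. Free energy is another matter, with a barrier in free energy (harmonic, 1 atm) above the separated molecules at ωB97M-V/def2-TZVP//B3LYP-D3(BJ)/def2-SVP in the gas phase that comes to 26.1 kcal/mol. Treating the low modes after Grimme leaves a barrier in free energy (low modes after Grimme, 1 atm) above the separated molecules at ωB97M-V/def2-TZVP//B3LYP-D3(BJ)/def2-SVP in the gas phase that comes to 26.4 kcal/mol. Changing the standard state as well brings a barrier in free energy (low modes after Grimme, 1 M) above the separated molecules at ωB97M-V/def2-TZVP//B3LYP-D3(BJ)/def2-SVP in the gas phase that comes to 24.5 kcal/mol.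

The other choice is where the count begins. The two partners can first form a complex, and from there the computed result is a barrier in electronic energy above the complex of the two partners at ωB97M-V/def2-TZVP//B3LYP-D3(BJ)/def2-SVP in the gas phase that comes to 18.9 kcal/mol. In free energy the same starting point has a barrier in free energy (low modes after Grimme, 1 M) above the complex of the two partners at ωB97M-V/def2-TZVP//B3LYP-D3(BJ)/def2-SVP in the gas phase that comes to 21.0 kcal/mol.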